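`c1ccc(-c2ccc(OC[C:4](Cn3cnnn3)=[O:5])cc2)cc1.[RuH2:1]<-1<-2(<-[C-]#[O+])<-[NH:6](CC[P]1(C(C)C)C(C)C)CC[P]2(C(C)C)C(C)C`

Your organic partner is a ketone with its carbonyl at C4-O5, flanked by methylene groups, one ending in an aryloxy group and the other in a tetrazole ring bonded through nitrogen. Where is it bound? In the drawing it is bound to no metal atom and stands as a separate molecule beside a ruthenium complex, which carries H1 on Ru1 and H6 on N6. Here is the ketone with its ruthenium hydride complex: `c1ccc(-c2ccc(OC[C:4](Cn3cnnn3)=[O:5])cc2)cc1.[RuH2:1]<-1<-2(<-[C-]#[O+])<-[NH:6](CC[P]1(C(C)C)C(C)C)CC[P]2(C(C)C)C(C)C>>c1ccc(-c2ccc(OC[C@H:4](Cn3cnnn3)[O-:5])cc2)cc1.[RuH+:1]<-1<-2(<-[P](CC[NH:6]1CC[P]2(C(C)C)C(C)C)(C(C)C)C(C)C)<-[C-]#[O+]`. OrbMol v2 (a neural network potential) produced the energies and coordinates. The two molecules make up a single complex at the start. The remaining steps of the cycle were left out. What does the metal carry? In the starting complex Ru1 carries carbon monoxide and an amine pincer with two diisopropylphosphino arms. What happens here is a hydride transfer from ruthenium to a carbonyl carbon, which gives an ion pair. Which bonds does that touch? As drawn, C4-H1 forms, and Ru1-H1 breaks.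

The forecaster saw the drawing, the kind of step, the method and a note on the starting form, and no number. The forecaster judged Ru1-H1 weak and strongly hydridic, with another hydride as its partner on the metal and electron-rich phosphine arms beside it, even though carbon monoxide withdrew some density. It reasoned that the aryloxy oxygen and the electron-poor tetrazole nitrogen pulled on C4 through the methylene groups, which made C4 a good acceptor and eased the charge building on O5. It gave the distant aryl rings little role beyond dispersion contact. It expected H6 to hold O5 from the start and to tighten as charge built, with the transfer running outer-sphere and the proton staying on N6, and it judged that this assistance kept the barrier low. The forecaster noted that separating charge in the gas phase was normally costly, but it reasoned that a strong hydrogen bond and electrostatics held the alkoxide to the cationic metal fragment, and it expected only a mild climb. With a low barrier and a step near thermoneutral, it placed the saddle point early to central, with C4-H1 still long and Ru1-H1 only modestly stretched.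

Turn now to the calculation, and keep that forecast in mind as you read. How far has H1 travelled? At the transition state C4-H1 is 1.77 Å, while at the transition state Ru1-H1 stands at 1.76 Å. For C4-H1 at the saddle the forecast stood at 1.60 Å, 0.17 Å too short, and for Ru1-H1 at the saddle point the forecast was 1.80 Å, 0.04 Å too long. What is the amine proton doing? O5···H6 is 2.16 Å at the transition state, and at the transition state the angle N6-H6-O5 comes to 149°. N6-H6 measures 1.02 Å in the transition state, and O5-C4 is 1.23 Å in the transition structure. The angle Ru1-H1-C4 is 144° at the saddle, and Ru1-N6 is 2.20 Å at the transition state. Bond lengths at the start and the end are left out, as too few were checked.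

Now you can ask about the energies. OrbMol v2 imitates ωB97M-V/def2-TZVPD; a small network trained at that level on similar steps corrected the electronic energies. Zero-point energy is left out of the electronic energies, and a hydrogen moves in this step. Barriers count from the first minimum, in gas-phase electronic energy. How tall is the climb? The step passes a 3.2 kcal/mol barrier. The start is one located arrangement of the partners, in one conformer, which need not be the lowest. The guess of 9.0 kcal/mol for the barrier proved 5.8 kcal/mol too high. The step ends 7.4 kcal/mol below its start, and the end then faces a return barrier of 10.6 kcal/mol. On end minus start the forecaster said 3.0 kcal/mol, which is 10.4 kcal/mol too high. What sits in that last minimum? The step ends at an ion pair, in which O5 is held by H6 on N6, and at the end H1 still bridges to Ru1, though the drawing shows no bond.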